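Question: in the step `c1c(cc(c(c1OC)OC)OC)C#Cc1ccc(c([c:2]1)OC[CH:4]=[CH2:6])OC>>O(C)c1c(c(OC)cc(c1)C#Cc1[c:2]2c(c(cc1)OC)OC[C@H:4]2[CH2:6])OC`, which bonds change, how long are they at the saddle point, and how large is the barrier?

Answer: C2 is a ring carbon of the reactant, drawn as the radical centre and carrying no hydrogen. One ring neighbour of C2 bears the alkyne, which links this ring to a second aromatic ring with three methoxy groups. The other ring neighbour bears the allyl ether oxygen. From that oxygen a methylene group leads to C4, the inner alkene carbon, and C4 is double-bonded to C6, the terminal methylene carbon. One further methoxy group sits on the ring of C2, away from the reacting atoms.

Comparing the two drawings, C4-C2 forms, C6-C4 turns into a single bond, and no bond breaks. In the product, C4 carries a hydrogen, the ring carbon C2, the ether methylene group and C6, and C6 is drawn as the radical centre outside the new ring. In kind, the step is a five-membered ring closure by an aryl radical onto an allyl group.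

How long are the two bonds at the transition state? For the new bond, the saddle point has a C4-C2 length of 2.36 Å in the transition structure, and the product has C4-C2 at 1.52 Å at the end of the path. For the alkene bond, the reactant has C6-C4 of length 1.32 Å at the reactant end of the path, the saddle point has C6-C4 at 1.34 Å at the transition state, and the product has C6-C4 measuring 1.48 Å at the path's end.

Now the energies. Behind the energies and geometries stands OrbMol v2, which is a neural network potential. For all of them, the scale is gas-phase free energy (1 atm, 298 K, Grimme's treatment of low modes), from the starting minimum.

How high is the climb to this transition state? The ring closure has a barrier that comes to 2.5 kcal/mol. And where does the step finish? The calculation assigns it a -34.8 kcal/mol reaction energy between the path's two minima. The path started from a single initial conformer. The potential was trained to match ωB97M-V/def2-TZVPD.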